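`COC1=[CH:8][C@H:5]2[N:3]=[N:9][C@:7]1(C)[N:4]=[N:6]2`

C7 carries a methyl group, the unlabelled ring carbon bonded to C7 carries a methoxy group, and C5 carries one hydrogen, in the reaction as drawn: `COC1=[CH:8][C@H:5]2[N:3]=[N:9][C@:7]1(C)[N:4]=[N:6]2>>COc1[c:7](C)[n:9][n:3][cH:5][cH:8]1.[N:6]#[N:4]`. The step drawn here, read from left to right, is a retro-Diels-Alder loss of dinitrogen from the bicyclic adduct of an azine and an alkyne.

What is the molecule on the left? Its two bridgehead carbons are C5 and C7, and three bridges run between them. One bridge is the nitrogen pair N3 and N9, joined by a double bond, with N3 on C5 and N9 on C7. The second is the nitrogen pair N4 and N6, also joined by a double bond, with N6 on C5 and N4 on C7. The third is C8 and the methoxy-bearing carbon, joined by a double bond, with C8 on C5.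

What stands on the right? There are two molecules: dinitrogen, and a six-membered ring with two adjacent nitrogens and with a methoxy group and a methyl group on neighbouring carbons. That ring runs through C7, N9, N3, C5, C8 and the methoxy-bearing carbon.

Which bonds are gone, and which are new? C7-N4 and N6-C5 break. No bond on the product side joins atoms that were unbonded on the reactant side. N4 and N6 end up bonded only to each other, and N4-N6 is drawn there as a triple bond.

All energies are electronic energies in the gas phase; each reaction energy is taken between the separate, relaxed molecules of the two sides; one set of geometries, optimised at B3LYP-D3(BJ)/def2-SVP, serves both levels. The reaction energy of this step is -65.7 kcal/mol at M06-2X/def2-TZVP, -63.5 kcal/mol at ωB97M-V/def2-TZVP; that is a shift of +2.2 kcal/mol. Within the class, over 54 counted steps, the shift has its median at +2.0 kcal/mol; +1.7 kcal/mol to +2.2 kcal/mol holds eight of ten; this step, one of those counted, lies at the upper end of that span. For a further step of this class, the reaction energy at ωB97M-V/def2-TZVP is estimated as the one at M06-2X/def2-TZVP plus 2.0 kcal/mol; 0.3 kcal/mol is the margin (how far that span reaches from its median); what the margin covers is the shift's spread among the counted steps, not the error of either level. For this step the rule yields -65.7 kcal/mol plus 2.0 kcal/mol, that is -63.7 kcal/mol, against -63.5 kcal/mol at ωB97M-V/def2-TZVP, a gap of 0.2 kcal/mol, inside the margin; taken over unchanged, the value at M06-2X/def2-TZVP would lie 2.2 kcal/mol from the one at ωB97M-V/def2-TZVP.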